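What barrier does the step `C[C:5](O)=[O:1].[H]/[N:7]=[C:3](/C)N>>C[C@@:5]1(O)[O:1][C@:3](C)(N)[NH:7]1` carry, and where does it stand among the steps of its class? Two bonds have to form, C5-N7 and O1-C3, and two have to drop to a single bond, C5-O1 and C3-N7. The class of this step gathers steps that start from two molecules, drawn from a public data set and recomputed alike, in each of which, as here, a carbon-nitrogen bond forms, a carbon-oxygen bond forms, a carbon-nitrogen double bond becomes a single bond and a carbon-oxygen double bond becomes a single bond. In the steps of one class the same bonds change and the same ones share an atom; the members have at most 9 non-hydrogen atoms. One molecule is acetic acid: C5 is its carboxyl carbon, bonded to a methyl group and a hydroxyl group and doubly bonded to the carbonyl oxygen O1. The other is acetamidine: C3 is bonded to a methyl group and an amino group and doubly bonded to the imine nitrogen N7, which carries one hydrogen. Both molecules are drawn neutral and open-chained. At the saddle point, the reacting atoms C5, O1, C3 and N7 form a ring of four atoms. The two molecules become one, a one-to-one adduct. Its new ring has four atoms, in the order C5, O1, C3, N7. In that ring, C5 now bears a methyl group and a hydroxyl group, C3 bears a methyl group and an amino group, and N7 links the two carbons and bears its hydrogen. C5 and C3 are both stereocentres, and the adduct is drawn as one stereoisomer. The geometries come from B3LYP-D3(BJ)/def2-SVP; the barriers, electronic energies in the gas phase, count from the separated molecules. This step's barrier is 37.7 kcal/mol at B3LYP-D3(BJ)/def2-SVP and 38.1 kcal/mol at ωB97M-V/def2-TZVP: it moves by +0.4 kcal/mol. That move has a median of +1.0 kcal/mol in its class (88 steps computed alike) and runs from -0.4 kcal/mol to +2.4 kcal/mol in eight of ten: this step lies inside that span. Here the allowance outweighs the class's median move, +1.0 kcal/mol; for a next step computed alike expect the barrier at ωB97M-V/def2-TZVP within 1.4 kcal/mol of its barrier at B3LYP-D3(BJ)/def2-SVP plus the class's median: of the steps counted, eight of ten or more bear that out. This step's own barriers, 37.7 kcal/mol at B3LYP-D3(BJ)/def2-SVP and 38.1 kcal/mol at ωB97M-V/def2-TZVP, differ by 0.4 kcal/mol; once the median is added the distance is 0.6 kcal/mol (the sum: 38.7 kcal/mol): within the allowance; here the barrier at B3LYP-D3(BJ)/def2-SVP taken as it is lies nearer than the sum. The 88 steps counted include this step.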